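Student: How high is the barrier when the ring of `O=C1C=CC1(O)O` opens to `O=C=CC=C(O)O`, and what does the transition state look like?

Tutor: Let us start with somebody who saw only the two structures. The forecaster thought at once of an electrocyclic opening of a four-membered ring, with four electrons taking part. Before following that reasoning, read the drawing with its labels: `O=[C:5]1[CH:1]=[CH:3][C:6]1(O)O>>O=[C:5]=[CH:1][CH:3]=[C:6](O)O`. The ring holds four carbon atoms. C5 is the carbonyl carbon, C1 and C3 are the two carbons of the ring double bond, and C6 bears the two hydroxyl groups. One bond of the ring, C6-C5, breaks. In the drawn product C6-C3 rises to a double bond, C3-C1 drops to a single bond, and C5-C1 rises to a double bond, so that C5 ends up in the middle of two double bonds, one to oxygen and one to C1.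

Now the forecast. The forecaster reasoned that the opening of the small ring and the conjugation of the open chain should make the step energetically favourable, and it thought that this would pull the transition state toward the reactant side. It reasoned further that the lone pairs of the two hydroxyl oxygens could feed into the new double bond at C6 while the ring bond stretches, which should stabilise the transition state. The forecaster also assumed that these two groups would weaken the breaking bond already in the starting ring. From all of this it expected a barrier under that of a ring without the hydroxyl groups. Yet the forecaster argued that a carbon-carbon single bond would still have to be broken and the hydroxyl groups twisted, so the barrier should not vanish either. For the geometry, the forecaster pictured a clear stretch of the breaking bond at the saddle point, and it thought that the help from the oxygens would make this stretch come somewhat sooner. Weighing the pull toward the reactant side against that stretch, the forecaster judged that the transition state would lie in the middle of the path.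

Then to the calculation, geometry at the start. The optimised ring has a C6-C5 distance of 1.58 Å at the reactant end of the path. The saddle point, which carries a single imaginary frequency of 690i cm-1 and whose reacting atoms form a ring of four atoms, shows a C6-C5 distance of 2.10 Å at the transition state. On this length, the forecast of 2.10 Å for C6-C5 is exactly the calculated value and counts as a hit.

The next question is how the bonds stand at that point. One convention is needed for this: by bond order is meant the Wiberg bond order in the IAO basis, by charge the IAO charge, at B3LYP-D3(BJ)/def2-SVP. At the saddle point the calculation finds C6-C5 with a bond order of 0.39 at the transition state and C6-C3 with a bond order of 1.25. The other two ring bonds appear as C3-C1 with a bond order of 1.42 and C5-C1 with a bond order of 1.35. As a share of its way, C6-C5 stands at 59% of its change in bond order, and along the path the bonds change in one stage. The blind forecast that the transition state would be central holds: this is a central transition state.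

The charges on the two ends of the breaking bond can be read side by side. C6 carries a charge of 0.35 e on C6 at the reactant end of the path and a charge of 0.31 e on C6 at the transition state. For C5 the values are a charge of 0.35 e on C5 at the reactant end of the path and a charge of 0.34 e on C5 at the transition state.

That leaves your question about the energy, and here a second convention comes in: barriers are counted from the minimum at the reactant end of the path; unless something else is named they are given in electronic energy, in the gas phase, at M06-2X/def2-TZVP//B3LYP-D3(BJ)/def2-SVP. Across the step the computed result is a reaction energy of -7.2 kcal/mol in electronic energy between the minima at the two ends of the path at M06-2X/def2-TZVP//B3LYP-D3(BJ)/def2-SVP in the gas phase. For the climb itself, with three functionals side by side, the barrier in electronic energy above the minimum at the reactant end of the path in the gas phase, always with the saddle point and the minima on both sides as optimised at B3LYP-D3(BJ)/def2-SVP, comes to 28.1 kcal/mol at B3LYP-D3(BJ)/def2-SVP, 33.1 kcal/mol at ωB97M-V/def2-TZVP and 32.2 kcal/mol at M06-2X/def2-TZVP. Concerning the height of that climb, the blind forecast of 22.0 kcal/mol for the barrier in electronic energy above the minimum at the reactant end of the path at M06-2X/def2-TZVP//B3LYP-D3(BJ)/def2-SVP in the gas phase lies 10.2 kcal/mol under the calculated value.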